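The forecaster could see the drawn structures, the list of bonds that change, and the level and medium of the calculation; no energy, no length and no bond order was available to it. The reactant is `[H]/N=[C:4](\C)[CH2:2][C:6](C)(C)[OH:8]`, and the product side consists of two molecules, `C[C:6](C)=[CH2:2]` and `[H]/N=[C:4](/C)[OH:8]`. Reading the drawings side by side, the hydroxyl oxygen O8 is bonded to C6 in the reactant and to C4 in the product. C4-O8 forms, C2-C4 breaks and C6-O8 breaks, while C6-C2 rises to a double bond. The four reacting atoms C4, C2, C6 and O8 make up a ring of four atoms at the saddle point.

From this the forecaster reasoned that a thermal shift through four centres should be costly, because a new carbon-oxygen bond would have to form while two single bonds break within a tight ring. It reasoned that the two methyl groups on C6 would support positive character at that carbon as the oxygen departs. It thought that the carbon-nitrogen double bond could take up electron density as O8 approaches C4, and that this polar character would soften the cost of the ring. The forecaster concluded that the barrier should nonetheless stand above that of a comparable process through six centres. On the position of the transition state, the forecaster argued that the forming bond and the breaking bonds should be of comparable strength, so that the saddle point would lie in the middle. Both breaking bonds were expected to be stretched to the same intermediate length.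

The geometry comes first. The calculation places the saddle point with 1.57 Å for C4-O8 and 1.72 Å for C2-C4 and 1.94 Å for C6-O8 at the transition state. Lengths alone do not say what share of its change each bond has made, and for that a definition is needed: the bond orders are of Wiberg's kind, in the IAO basis and the charges are IAO charges, at B3LYP-D3(BJ)/def2-SVP on the data set's geometries. On the new carbon-oxygen bond, C4-O8 has made 68% of its change in bond order at the transition state. On the two bonds that break, C2-C4 has made 30% of its change in bond order, and C6-O8 has made 60% of its change in bond order. Set against each other, the bond order of C2-C4 at the transition state, 0.69, is larger than that of C6-O8, 0.38. The bond that becomes the alkene double bond shows a C6-C2 bond order of 1.15 at the transition state. As an overall figure, on average the three forming and breaking bonds stand at 53% of their change in bond order. The charges at the two ends of the departing carbon-oxygen bond give C6 with a charge of 0.25 e and O8 with a charge of -0.51 e.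

The energies need their convention before they are quoted: the level is B3LYP-D3/TZVP in the gas phase and the energies are given in electronic energy, unless something else is named; a barrier is counted from the reactant as the data set optimised it on its own. The saddle point and the energies, at B3LYP-D3/TZVP, come from the RGD1 data set, which assigned the saddle point to this reaction with a trained classifier and reports no path followed from it at a DFT level; ours, on the data set's geometries, are the bond orders and charges, at B3LYP-D3(BJ)/def2-SVP. For the forward direction the calculation gives a barrier in electronic energy at B3LYP-D3/TZVP in the gas phase (above the reactant as the data set optimised it on its own) that comes to 69.6 kcal/mol. Between the two sides it gives a reaction energy of 8.8 kcal/mol in electronic energy at B3LYP-D3/TZVP in the gas phase (between the molecules of the two sides, each as the data set optimised it on its own). For the back reaction it gives a reverse barrier of 60.8 kcal/mol in electronic energy at B3LYP-D3/TZVP in the gas phase (above the separate products, each as the data set optimised it on its own).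

The verdicts can now be taken item by item. On the height of the barrier: the blind forecast of 47.0 kcal/mol for the barrier in electronic energy at B3LYP-D3/TZVP in the gas phase (above the reactant as the data set optimised it on its own) was 22.6 kcal/mol too low. On the carbon-carbon bond that breaks: the blind forecast of 2.05 Å for C2-C4 at the transition state was 0.33 Å too long. On the carbon-oxygen bond that breaks: the forecast of 2.05 Å for C6-O8 was 0.11 Å too long, which counts as a hit. On the position of the saddle point: the blind forecast that the transition state would be central holds: the saddle point is central.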